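Before any calculation, the forecaster could see the drawn structures, which bonds change, the level and the medium, and it could see no energy, no length and no bond order from the computed path. What it had in front of it was this step: `F[C:6]1=[CH:8][C@H:2]2O[C@@H:4]1[CH:3]=[CH:1]2>>F[C:6]#[CH:8].o1[cH:2][cH:1][cH:3][cH:4]1`.

The step drawn here, read from left to right, is a retro-Diels-Alder loss of an alkyne from a 7-oxanorbornadiene to a furan.

Take the starting material as a chemist reads it on the page. In `F[C:6]1=[CH:8][C@H:2]2O[C@@H:4]1[CH:3]=[CH:1]2` the carbons C2 and C4 are the bridgeheads. Three bridges join them: the oxygen, the C1-C3 double bond and the C6-C8 double bond. C6 carries the fluorine. The oxygen, C2, C1, C3 and C4 make a five-membered ring. To reach the products, C2-C8 and C4-C6 break. C6 and C8 leave as the alkyne `[CH:8]#[C:6]F`. The five-membered ring remains as the furan `[cH:3]1[cH:1][cH:2]o[cH:4]1`. In the drawn product, C6-C8 rises to a triple bond, C2-C1 and C3-C4 rise to double bonds, and C1-C3 drops to a single bond.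

The forecaster reasoned that forming the furan ring and making two molecules from one would pull the step forward. It expected a cost all the same, since two sigma bonds would have to stretch at once while the alkene was pushed toward a linear alkyne. It thought the furan ring would be only partly developed at the transition state. From that balance it reasoned its way to one figure for the barrier.

The forecaster thought the fluorine on C6 would make the two breaking bonds unequal. It argued that the fluorinated carbon should hold its sigma bond less willingly as it took on triple-bond character. It expected C4-C6 to run ahead and to be the longer bond at the transition state, with C2-C8 trailing slightly. The forecaster pictured both as partly broken carbon-carbon bonds of the kind met in other pericyclic saddle points, and it guessed a length for each.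

The forecaster reasoned that a strong pull toward the products and a heavy geometric reorganisation should roughly cancel. It concluded that the transition state should be central, like neither the reactant nor the products.

Now the computed path. The level is ωB97M-V/def2-TZVP//B3LYP-D3(BJ)/def2-SVP in the gas phase and the energies are given in free energy (harmonic, 1 atm), unless something else is named; a barrier is counted from the reactant at its lowest located minimum. How high is the climb? With the saddle point and the minima on both sides kept as optimised at B3LYP-D3(BJ)/def2-SVP, the barrier in free energy (harmonic, 1 atm) above the reactant at its lowest located minimum in the gas phase comes to 39.8 kcal/mol at B3LYP-D3(BJ)/def2-SVP, 38.6 kcal/mol at B3LYP-D3(BJ)/def2-TZVP, 44.8 kcal/mol at M06-2X/6-31G(d), 46.3 kcal/mol at ωB97X-D/def2-TZVP and 46.3 kcal/mol at ωB97M-V/def2-TZVP. The blind forecast of 30.0 kcal/mol for the barrier in free energy (harmonic, 1 atm) above the reactant at its lowest located minimum at ωB97M-V/def2-TZVP//B3LYP-D3(BJ)/def2-SVP in the gas phase was 16.3 kcal/mol too low.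

For the step as a whole, the alkyne and the furan come out with a reaction energy in free energy (harmonic, 1 atm) between the separate, relaxed molecules of the two sides at ωB97M-V/def2-TZVP//B3LYP-D3(BJ)/def2-SVP in the gas phase that comes to 12.2 kcal/mol. Anyone choosing a solvent will want to hear about the medium next. Going from the gas phase to the SMD (solvation model based on density) continuum model of toluene at B3LYP-D3(BJ)/def2-SVP, in electronic energy, raises the barrier, counted from the reactant at its lowest located minimum, by 1.3 kcal/mol. Going from the gas phase to the SMD (solvation model based on density) continuum model of acetonitrile at B3LYP-D3(BJ)/def2-SVP, in electronic energy, raises the barrier, counted from the reactant at its lowest located minimum, by 1.1 kcal/mol.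

Next comes the geometry, from the starting structure onward. The path opens with C2-C8 at 1.55 Å at the reactant end of the path and C4-C6 at 1.54 Å. The saddle point has a single imaginary frequency of 545i cm-1. C2-C8 makes up 29% of the stretching of the two breaking bonds in the imaginary mode, and C4-C6 makes up 71% of the stretching of the two breaking bonds in the imaginary mode. Along the path the bonds change in one stage.

The optimised structure has C2-C8 at 2.42 Å at the transition state. The forecast of 2.15 Å for C2-C8 was 0.27 Å too short. The other breaking bond stands as C4-C6 at 2.00 Å. The forecast of 2.30 Å for C4-C6 was 0.30 Å too long. C2-C8 at the transition state, 2.42 Å, is longer than C4-C6, 2.00 Å.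

By bond order is meant the Wiberg bond order in the IAO basis, by charge the IAO charge, at B3LYP-D3(BJ)/def2-SVP. At the saddle point the breaking bonds show C2-C8 with a bond order of 0.29 at the transition state and C4-C6 with a bond order of 0.43. In the five-membered ring the calculation has C2-C1 with a bond order of 1.37, C3-C4 with a bond order of 1.29 and C1-C3 with a bond order of 1.52. The departing two-carbon unit shows C6-C8 with a bond order of 2.40.

C2-C8 has made 70% of its change in bond order, and C4-C6 has made 55% of its change in bond order. C2-C8 is further along than C4-C6 at the transition state. The forecast that C4-C6 would run ahead and be the longer bond does not hold. On average the two breaking bonds stand at 63% of their change in bond order at the transition state. Where does that put the saddle point on the path? The blind forecast that the transition state would be central does not hold: the saddle point is late.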